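I start from what the forecaster could see. It had the two drawn molecules, the product, the list of bonds that change, and the question asked. It had no energy, no length, no bond order from any calculation.

I set the pieces out. Partner A is `[N-:2]=[N+:6]=[O:4]`, which bears N2, O4 and N6, and partner B is `[CH2:1]=[C:8](COC)C(=O)OC`, which bears C1 and C8. The whole step is `[N-:2]=[N+:6]=[O:4].COC[C:8](C(=O)OC)=[CH2:1]>>COC[C@@:8]1(C(=O)OC)[O:4][N:6]=[N:2][CH2:1]1`. Partner A is a chain of three atoms. Partner B carries an ester group and a methoxymethyl group on C8, and C1 is a plain methylene end. In the product `COC[C@:8]1(C(=O)OC)[CH2:1][N:2]=[N:6][O:4]1` a ring of five atoms is drawn. N2-C1 forms. O4-C8 forms.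

Now the reasoning from structure alone. The forecaster reasoned that the three-atom chain makes a very poor dipole. It reasoned that the frontier orbitals of the chain lie low and that the linear chain would have to bend considerably. So the barrier was expected to be high despite the ester group. For the nitrogen-carbon bond the forecaster pictured a nucleophilic nitrogen end (probably a mistake, as the nucleophilic end of this chain is usually the oxygen) meeting the unsubstituted, more electrophilic carbon, and it expected that contact to be the tighter one at the saddle point. For the oxygen-carbon bond the forecaster assumed a weaker donor at the oxygen end (on the same, probably mistaken, premise) and a carbon loaded with two substituents, and it expected a longer contact there. The forecaster judged that bonds partly made yet still away from product lengths, with a bent chain, should mean a central transition state.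

I commit to that and turn to the geometry. The reacting atoms form a ring of five atoms at the saddle point, with the ester carbonyl group in the s-cis arrangement relative to the reacting double bond beside it. I take the nitrogen end. The optimised saddle point has N2-C1 at 1.91 Å at the transition state. The forecast of 2.05 Å for N2-C1 came out 0.14 Å too long, which counts as a hit. Then the oxygen end. There I find O4-C8 at 2.16 Å. On this distance, the forecast of 2.45 Å for O4-C8 came out 0.29 Å too long. For reference, the ring when closed shows N2-C1 at 1.47 Å at the product end of the path and O4-C8 at 1.45 Å.

How does the saddle point move? It carries a single imaginary frequency of 489i cm-1. Within that motion, N2-C1 makes up 69% of the stretching of the two forming bonds in the imaginary mode.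

Next I ask what the chain pays for bending. I need an energy convention before any energy. So I fix it: barriers are counted from the complex of the two partners; unless something else is named they are given in free energy (low modes after Grimme, 1 atm), in the gas phase, at ωB97M-V/def2-TZVP//B3LYP-D3(BJ)/def2-SVP. Bending the chain takes 33.8 kcal/mol of electronic energy to distort partner A into its transition-state shape at B3LYP-D3(BJ)/def2-SVP in the gas phase. The alkene side takes 9.5 kcal/mol of electronic energy to distort partner B into its transition-state shape at B3LYP-D3(BJ)/def2-SVP in the gas phase. Against these stands an electronic interaction energy of -21.0 kcal/mol between the two distorted partners at the transition state at B3LYP-D3(BJ)/def2-SVP in the gas phase.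

Now the height of the step. I check how it depends on the method: with the saddle point and the minima on both sides kept as optimised at B3LYP-D3(BJ)/def2-SVP, the barrier in free energy (low modes after Grimme, 1 atm) above the complex of the two partners in the gas phase comes to 29.3 kcal/mol at B3LYP-D3(BJ)/def2-SVP, 31.5 kcal/mol at B3LYP-D3(BJ)/def2-TZVP, 30.4 kcal/mol at PBE0-D3(BJ)/def2-TZVP, 33.2 kcal/mol at ωB97X-D/6-311+G(d,p) and 34.0 kcal/mol at ωB97M-V/def2-TZVP. The reference value is the one I keep, a barrier in free energy (low modes after Grimme, 1 atm) above the complex of the two partners at ωB97M-V/def2-TZVP//B3LYP-D3(BJ)/def2-SVP in the gas phase that comes to 34.0 kcal/mol. The blind forecast of 31.0 kcal/mol for the barrier in free energy (low modes after Grimme, 1 atm) above the complex of the two partners at ωB97M-V/def2-TZVP//B3LYP-D3(BJ)/def2-SVP in the gas phase came out 3.0 kcal/mol too low.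

What is left is where along the change the saddle point stands. One definition is due here: by bond order is meant the Wiberg bond order in the IAO basis, by charge the IAO charge, at B3LYP-D3(BJ)/def2-SVP. For the nitrogen-carbon contact, N2-C1 has covered 50% of the way to its product bond order at the transition state. For the oxygen-carbon contact, O4-C8 has covered 31% of the way to its product bond order. Over both, on average the two forming bonds stand at 40% of their change in bond order. As to the position, the blind forecast that the transition state would be central holds: the saddle point is central.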